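As drawn in `C/[N:7]=[CH:8]/C.[H]/[N:1]=[CH:4]\N>>C[N:7]1[CH:4](N)[NH:1][CH:8]1C`, the imine `C/[CH:8]=[N:7]/C` carries a methyl group on N7 and a methyl group plus a hydrogen on C8, while the formamidine `[H]/[N:1]=[CH:4]\N` carries a hydrogen on N1 and an amino group plus a hydrogen on C4. A class means here the same pattern of bonds that form, break or change their order, between the same elements; its members are steps of two public data sets, computed anew. In the formamidine, C4 has two nitrogens on it, N1 and the amino nitrogen. In the imine, C8 has one nitrogen, N7, next to its methyl carbon. Each molecule brings one carbon-nitrogen double bond to this step: C8-N7 in the imine and C4-N1 in the formamidine. The two molecules join end to end, with N7 of the imine going to C4 of the formamidine and C8 of the imine going to N1. Two bonds form, C8-N1 and N7-C4. C8-N7 drops to a single bond, and C4-N1 drops to a single bond. Nothing leaves, and no hydrogen changes its atom: every atom of both molecules ends up in the one product. The amino group and the two methyl groups stay attached where they were, and none of their bonds changes. At the transition state the reacting atoms N7, C8, N1 and C4 form a ring of four atoms. The product `C[CH:8]1[NH:1][CH:4](N)[N:7]1C` is new by its saturated ring of four atoms, with carbon and nitrogen alternating and every ring bond single. C4 now bears three nitrogens and a hydrogen, C8 two nitrogens, a methyl group and a hydrogen, N7 three carbons, and N1 two carbons and a hydrogen. Gas phase, electronic energies, barriers from the separated molecules; the geometries come from B3LYP-D3(BJ)/def2-SVP. Between B3LYP/def2-SVP and B3LYP-D3(BJ)/def2-SVP this step's barrier moves by -5.8 kcal/mol: from 46.0 kcal/mol to 40.2 kcal/mol. For that change the class's median is -6.5 kcal/mol over 31 steps computed alike; eight of ten lie between -6.9 kcal/mol and -5.5 kcal/mol; this step lies inside that span. A next step of this class computed alike: its barrier at B3LYP/def2-SVP plus the class's median, give or take 1.0 kcal/mol, is what to expect at B3LYP-D3(BJ)/def2-SVP: it held in eight of ten or more of these steps. On this step itself 46.0 kcal/mol with the median added gives 39.5 kcal/mol, 0.7 kcal/mol from the 40.2 kcal/mol at B3LYP-D3(BJ)/def2-SVP: within that allowance; with nothing added the two barriers lie 5.8 kcal/mol apart; this step is one of the 31 steps counted.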